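`O=S(=O)(c1ccccc1)[CH:5]=[N+:3]=[N-:8].CS[C:2]#[CH:9]`

We begin with the ring of five atoms in which the bonds change: C5, N3, N8, C9 and C2. On the board the whole step reads `O=S(=O)(c1ccccc1)[CH:5]=[N+:3]=[N-:8].CS[C:2]#[CH:9]>>CS[C:2]1=[CH:9][N:8]=[N:3][C@@H:5]1S(=O)(=O)c1ccccc1`. The step drawn here, read from left to right, is a 1,3-dipolar cycloaddition of a diazo compound to an alkyne.

On the left, C5 carries the phenylsulfonyl group and one hydrogen, and it stands at the end of the chain C5, N3, N8. In the other molecule, C2 carries the methylthio group and C9 carries a hydrogen, and these two carbons share a triple bond. Two bonds form, C5-C2 and N8-C9, and they close the ring. C5-N3 drops to a single bond. C2-C9 is drawn triple on the left and double in the ring on the right.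

This one saddle point can be quoted as several barriers, all of them correct. How high is it? Which kind of energy do we quote, and from which zero? What happens to the number as we pass from one kind of energy to the next? And what happens, on the same geometries, when we change the level?

To fix our terms, energies are given in electronic energy at ωB97M-V/def2-TZVP//B3LYP-D3(BJ)/def2-SVP in the gas phase, unless something else is named, and a barrier is counted from the separated molecules. For the bare electronic energy we write down a barrier of 16.4 kcal/mol in electronic energy above the separated molecules at ωB97M-V/def2-TZVP//B3LYP-D3(BJ)/def2-SVP in the gas phase.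

Now we walk through the kinds of energy, one at a time. Zero-point energy is the vibrational energy that a molecule retains even in its lowest vibrational state. Including it, the calculation arrives at a barrier of 17.1 kcal/mol in electronic energy with zero-point energy above the separated molecules at ωB97M-V/def2-TZVP//B3LYP-D3(BJ)/def2-SVP in the gas phase. Enthalpy is the next entry on the board, with a barrier of 16.7 kcal/mol in enthalpy above the separated molecules at ωB97M-V/def2-TZVP//B3LYP-D3(BJ)/def2-SVP in the gas phase. Free energy comes next, and the harmonic treatment puts up a barrier of 30.1 kcal/mol in free energy (harmonic, 1 atm) above the separated molecules at ωB97M-V/def2-TZVP//B3LYP-D3(BJ)/def2-SVP in the gas phase. With the low modes handled after Grimme, we write a barrier of 30.9 kcal/mol in free energy (low modes after Grimme, 1 atm) above the separated molecules at ωB97M-V/def2-TZVP//B3LYP-D3(BJ)/def2-SVP in the gas phase. Then we turn to the standard state, and for the harmonic treatment the entry is a barrier of 28.2 kcal/mol in free energy (harmonic, 1 M) above the separated molecules at ωB97M-V/def2-TZVP//B3LYP-D3(BJ)/def2-SVP in the gas phase. With the low modes after Grimme on that same standard state, we have a barrier of 29.0 kcal/mol in free energy (low modes after Grimme, 1 M) above the separated molecules at ωB97M-V/def2-TZVP//B3LYP-D3(BJ)/def2-SVP in the gas phase.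

We go back to the bare electronic energy, keep the geometries fixed, and look at the level. On the geometries optimised at B3LYP-D3(BJ)/def2-SVP, the saddle point's and those of the minima on both sides, the barrier in electronic energy above the separated molecules in the gas phase comes to 9.8 kcal/mol at B3LYP-D3(BJ)/def2-SVP, 8.7 kcal/mol at B3LYP-D3(BJ)/6-31G(d), 18.4 kcal/mol at M06-2X/def2-TZVP, 15.2 kcal/mol at ωB97X-D/def2-SVP and 16.4 kcal/mol at ωB97M-V/def2-TZVP. Each of these can be read against the level on which the geometries were optimised. Taking them in turn, going from B3LYP-D3(BJ)/def2-SVP to B3LYP-D3(BJ)/6-31G(d)//B3LYP-D3(BJ)/def2-SVP, in electronic energy in the gas phase, lowers the barrier, counted from the separated molecules, by 1.2 kcal/mol. Then, going from B3LYP-D3(BJ)/def2-SVP to ωB97X-D/def2-SVP//B3LYP-D3(BJ)/def2-SVP, in electronic energy in the gas phase, raises the barrier, counted from the separated molecules, by 5.4 kcal/mol. And going from B3LYP-D3(BJ)/def2-SVP to M06-2X/def2-TZVP//B3LYP-D3(BJ)/def2-SVP, in electronic energy in the gas phase, raises the barrier, counted from the separated molecules, by 8.5 kcal/mol.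

That leaves where the step leads, the closed ring on the right, `CSC1=CN=N[C@@H]1S(=O)(=O)c1ccccc1`. The path shows a reaction energy of -52.2 kcal/mol in electronic energy between the minima at the two ends of the path at B3LYP-D3(BJ)/def2-SVP in the gas phase. The step has a reaction energy of -51.7 kcal/mol in electronic energy between the minima at the two ends of the path at ωB97M-V/def2-TZVP//B3LYP-D3(BJ)/def2-SVP in the gas phase.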